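In `[CH2:4]=[CH:10][CH2:12][O:11][c:9]1[cH:3][cH:8][cH:2][cH:6][c:13]1C(F)(F)F` a benzene ring carries two substituents on neighbouring carbons. C9 bears the ether oxygen O11, and C13 bears the trifluoromethyl group. O11 carries the allyl chain, made up of the methylene carbon C12, the alkene carbon C10 and the terminal alkene carbon C4. C9 has a second ring neighbour, C3, which bears a hydrogen. The step as drawn is `FC(F)(F)[c:13]1[c:9]([O:11][CH2:12][CH:10]=[CH2:4])[cH:3][cH:8][cH:2][cH:6]1>>FC(F)(F)[C@@:13]1([CH2:4][CH:10]=[CH2:12])[C:9](=[O:11])[CH:3]=[CH:8][CH:2]=[CH:6]1`. Reading across the arrow, the allyl chain has left oxygen and stands on carbon, and it stands there through its other end: C4 is now joined to C13, and C12, once bound to oxygen, is now the terminal alkene carbon. The new point of attachment is the ring carbon that already holds the trifluoromethyl group, and C3 keeps its hydrogen. C13 therefore ends as a quaternary carbon with four different groups: the trifluoromethyl group, the allyl chain, C9 and C6. The ring stays six-membered, but the product is a cyclohexadienone: C9 has become a carbonyl carbon, and C3, C8, C2 and C6 carry a diene, with double bonds at C3-C8 and C2-C6. Two connections change as drawn: C13-C4 forms and O11-C12 breaks. At the saddle point, C13, C9, O11, C12, C10 and C4 stand in a six-membered ring with a chair shape, and C6-C13, C3-C8, C8-C2 and C2-C6 lie outside that ring. How high does this saddle point stand? No structure was relaxed in a solvent: each number there rests on single points at the gas-phase geometries and is set against the gas phase; energies are electronic, at B3LYP-D3(BJ)/def2-SVP, the barrier counted from the minimum at the reactant end of the path; 0.5 kcal/mol or less counts as about the same. The calculation gives the step a barrier of 34.7 kcal/mol in the gas phase. With the conductor-like model, acetonitrile lowers the barrier by 1.2 kcal/mol; toluene lowers it by 0.6 kcal/mol. With SMD, acetonitrile lowers the barrier by 0.8 kcal/mol; toluene lowers it by 0.2 kcal/mol: the second counts as about the same as in the gas phase. The conductor-like model and SMD lie within 0.5 kcal/mol of each other in the barrier, for each solvent. Charges are IAO charges. The labelled atoms are the six ring carbons C13, C9, C3, C8, C2 and C6, the oxygen O11 and the allyl carbons C12, C10 and C4; at them C13-C4 forms, O11-C12 breaks, C9-O11, C12-C10, C3-C8 and C2-C6 each rise to a double bond, and C13-C9, C9-C3, C6-C13, C8-C2 and C10-C4 each drop to a single bond. At the transition state the labelled atoms bear 0.19 e more charge, signs aside, than at the reactant end of the path. Take 100 steps computed alike whose labelled atoms bear over 0.10 e more charge, signs aside, at the transition state: acetonitrile in the conductor-like model lowers the barrier in 64 of them, leaves it about the same in 20 and raises it in 16; this step is among the 64 with the lower barrier; in SMD acetonitrile lowers this step's barrier.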